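What could the forecaster see, and what could it not? It had the drawn reaction, `C/[N:6]=[CH:3]/[CH:1]=[C:5](/c1cccnc1)[CH3:8]>>C[NH:6]/[CH:3]=[CH:1]\[C:5](c1cccnc1)=[CH2:8]`, with the bonds that change, the level and the medium, and it had no number of any kind.

As drawn, from left to right, this step is a [1,5] sigmatropic shift of hydrogen from a methyl group, cis to the imine carbon and facing the lone pair of nitrogen, to the nitrogen of a 1-azadiene, giving a dienamine.

The drawing can be trusted, so it comes before anything else. In the reactant C8 is a methyl carbon on C5, and C5 also bears the pyridine ring. C5 is double-bonded to C1, C1 is joined to C3, and C3 is double-bonded to N6, which bears the other methyl group. H8 leaves C8 and arrives at N6, so H8-C8 breaks and H8-N6 forms. C8-C5 rises to a double bond and C1-C3 rises to a double bond, while C5-C1 drops to a single bond and C3-N6 drops to a single bond. The pyridine ring stays on C5 in both structures.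

What the drawing cannot give is the cost of the step, the lengths at the top of the path, or the place of that top along the path. Those three things have to be supplied by reasoning alone.

The forecaster reasoned that the more electronegative nitrogen terminus should make the transfer somewhat easier than in an all-carbon chain. It also judged that stretching the carbon-hydrogen bond and bending the chain into a ring would remain costly, and it guessed a figure for the barrier from that cost. The forecaster expected the hydrogen to stand about midway between C8 and N6. It expected H8-C8 to be somewhat longer than H8-N6 at the transition state, because a bond from nitrogen to hydrogen should be the shorter by nature. The forecaster reasoned that trading a carbon-nitrogen double bond and a carbon-hydrogen bond for a carbon-carbon double bond and a nitrogen-hydrogen bond would leave the two ends close in energy. It inferred that the transition state would then sit centrally on the path.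

Each of these claims now needs its number. Every energy needs its terms fixed, and here unless the sentence names something else, read every energy as electronic energy at ωB97M-V/def2-TZVP on geometries from B3LYP-D3(BJ)/def2-SVP in the gas phase and every barrier as measured from the minimum at the reactant end of the path.

What does the climb cost? The calculation gives a barrier of 27.6 kcal/mol at ωB97M-V/def2-TZVP//B3LYP-D3(BJ)/def2-SVP in the gas phase, in electronic energy, above the minimum at the reactant end of the path. The blind forecast of 33.0 kcal/mol for the barrier in electronic energy above the minimum at the reactant end of the path at ωB97M-V/def2-TZVP//B3LYP-D3(BJ)/def2-SVP in the gas phase came out 5.4 kcal/mol too high.

How do the two ends of the path compare? The step as drawn carries a reaction energy of 2.3 kcal/mol at ωB97M-V/def2-TZVP//B3LYP-D3(BJ)/def2-SVP in the gas phase, in electronic energy, between the minima at the two ends of the path.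

Next come the bonds to the travelling hydrogen, and a stretched bond means something only beside its starting value. The bond that has to break begins with H8-C8 measuring 1.10 Å at the reactant end of the path. The optimised structure at the top then has H8-C8 measuring 1.41 Å at the transition state. The forecast of 1.40 Å for H8-C8 came out 0.01 Å too short, which counts as a hit.

The bond that forms needs the same two readings. Its finished value is H8-N6 measuring 1.02 Å at the product end of the path. Set against that, the optimised structure has H8-N6 measuring 1.31 Å at the transition state. The forecast of 1.32 Å for H8-N6 came out 0.01 Å too long, which counts as a hit.

The next question is what the bonds themselves have done. Here bond orders are Wiberg bond orders in the IAO basis and charges are IAO charges, at B3LYP-D3(BJ)/def2-SVP. The bonds to hydrogen show H8-N6 with a bond order of 0.45 at the transition state and H8-C8 with a bond order of 0.44. Along the chain stand C8-C5 with a bond order of 1.30 and C1-C3 with a bond order of 1.34. Beside them stand C5-C1 with a bond order of 1.42 and C3-N6 with a bond order of 1.54.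

Charges are the next thing to check, each beside its starting value. H8 carries 0.17 e on H8 at the reactant end of the path, then 0.22 e on H8 at the transition state. C8 has -0.41 e on C8 at the reactant end of the path, then -0.47 e on C8 at the transition state. N6 has -0.27 e on N6 at the reactant end of the path, then -0.26 e on N6 at the transition state.

How far have the two bonds to hydrogen come? H8-N6 has covered 50% of the way to its product bond order, and H8-C8 has covered 53% of the way to its product bond order. For the pair, the two forming and breaking bonds have made 52% of their change in bond order on average. At the transition state, H8-C8 and H8-N6 are about equally far along. The calculation adds a synchronicity of 0.96 at the transition state. Along the path the bonds change in one stage.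

Now the place of the saddle point on the path. The blind forecast that the transition state would be central holds: the saddle point is central.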